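The question is which bonds change in the step `Brc1ccc2c(-c3ccnc(n3)/[NH+:7]=[C:1](/C)c3ccc(F)cc3)c[nH]c2n1.C[c:4]1[cH:9]cc[nH:8]1.c1ccc(OP(Oc2ccccc2)(=O)[O-])cc1>>[C:4]1(C)=[NH+:8]C=C[C@H:9]1[C@:1](C)([NH:7]c1nccc(n1)-c1c2c(nc(Br)cc2)[nH]c1)c1ccc(F)cc1.c1cccc(OP([O-])(Oc2ccccc2)=O)c1`, how far they have changed at the saddle point, and how high the barrier is.

C1 is the carbon of the iminium unit: it carries a methyl group and a fluorophenyl ring, and it is doubly bonded to N7. N7 carries one hydrogen, the formal positive charge and a pyrimidine ring, attached through the ring carbon that lies between the two ring nitrogens. In the pyrrole, C4 carries the methyl group and lies between N8 and C9. N8 carries H8, and C9 carries one hydrogen. The diphenyl phosphate, with its formal negative charge on oxygen, is drawn the same on both sides of the arrow.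

The drawing shows an addition of an indole or pyrrole to an iminium ion, with a phosphate beside both.

Reading across the arrow, C1-C9 forms, and no bond breaks as drawn. C1-N7 becomes single, C9-C4 turns into a single bond, and C4-N8 rises to a double bond. The formal positive charge stands on N7 in the reactants and on N8 in the product, where the five-membered ring holds C9 as a carbon with four single bonds.

How far apart do C1 and C9 lie at the transition state? The computed structure shows a C1-C9 length of 2.14 Å at the transition state, beside C1-C9 measuring 1.58 Å at the path's product end.

What about the bonds that change their order? Here, GFN2-xTB provided the Wiberg bond orders. The two bonds at C1 show a C1-C9 bond order of 0.36 in the transition state and a C1-N7 bond order of 1.33. The two ring bonds at C4 show a C9-C4 bond order of 1.25 and a C4-N8 bond order of 1.41. Which value belongs to N8-H8, drawn single on both sides? The computed structure carries an N8-H8 bond order of 0.80.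

How high is the climb, and where does the step finish? For the energies, numbers mean gas-phase electronic energy, counted from the starting minimum, where nothing else is named; at the reactant end the molecules form a single complex. The neural network potential OrbMol v2 provided both geometries and energies. The computation finds a barrier of 16.6 kcal/mol. The step finishes with a reaction energy of 9.4 kcal/mol between the path's two minima, where the products lie together as an ion pair. The path was followed from a single initial conformer. The potential stands in for ωB97M-V/def2-TZVPD. The energy of the saddle point was raised by four tenths of a kcal/mol, to agree with DFT on steps of this kind.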